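As drawn, the reactant `C[O:7][CH2:5][CH:3](N)[O:2]O` has two neighbouring carbons that each carry an oxygen group. C3 bears an amino group and the hydroperoxy group, attached through O2. C5 is a methylene carbon and bears the methoxy group, attached through O7. In the product `C[O:7][CH:3](N)[CH2:5][O:2]O` the two oxygen groups have changed places.

Which bonds does that take? C3-O2 breaks and C5-O7 breaks. C3-O7 forms and C5-O2 forms. The count of bonds is the same on both sides, and the reacting atoms form a ring of four atoms at the transition state.

What would one expect from the structures alone? The forecaster reasoned that two oxygen atoms bridging the same pair of carbons at once should be costly, and it expected a high barrier for that reason. It reasoned that the amino group on C3 could support a developing positive centre there. The forecaster thought the methoxy oxygen the stronger internal nucleophile, so the bond from O7 to C3 should form ahead of the bond from O2 to C5. The transition state was expected to be central. The forecaster pictured a second phase after it, in which O2 would swing over to C5 and the methoxy group would let go of C5, so the course should run in two stages over one transition state.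

Two conventions are needed for what comes next. On the energies: unless something else is named, an energy here is an electronic energy at B3LYP-D3(BJ)/def2-SVP in the gas phase, and a barrier is counted from the minimum at the reactant end of the path. On the bonds: by bond order is meant the Wiberg bond order in the IAO basis, by charge the IAO charge.

Where do the four atoms stand near the reactant end of the stretch? The thing to look at is each oxygen and its own carbon, and the distance across to the other carbon. In the calculation, 2% into the stretch of the path in which the bonds change, the electronic energy at B3LYP-D3(BJ)/def2-SVP in the gas phase stands at 14.6 kcal/mol above the minimum at the reactant end of the path; C3-O7 is 2.44 Å long (bond order 0.03), C5-O2 is 2.35 Å long (0.02), C3-O2 is 1.71 Å long (0.71), C5-O7 is 1.40 Å long (0.96).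

Where is the top of the path? The transition state comes at 53% of the stretch of the path in which the bonds change. Look again at the same four contacts, now as the sides of the four-membered ring: 53% into the stretch of the path in which the bonds change, the electronic energy at B3LYP-D3(BJ)/def2-SVP in the gas phase stands at 65.2 kcal/mol above the minimum at the reactant end of the path; C3-O7 is 2.06 Å long (bond order 0.25), C5-O2 is 1.97 Å long (0.36), C3-O2 is 2.32 Å long (0.12), C5-O7 is 1.79 Å long (0.49).

How is that position to be judged? The blind forecast that the transition state would be central holds: judged by how far the bond changes have come, the transition state is central.

How high is the top? The path itself has a barrier of 65.2 kcal/mol in electronic energy above the minimum at the reactant end of the path at B3LYP-D3(BJ)/def2-SVP in the gas phase. A single-point energy on the same geometries leads to a barrier of 69.2 kcal/mol in electronic energy above the minimum at the reactant end of the path at ωB97M-V/def2-TZVP//B3LYP-D3(BJ)/def2-SVP in the gas phase. On the height, the blind forecast of 48.0 kcal/mol for the barrier in electronic energy above the minimum at the reactant end of the path at B3LYP-D3(BJ)/def2-SVP in the gas phase came out 17.2 kcal/mol too low.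

Do the four bonds change one after the other? For the two bonds at C3, along the path C3-O2 changes before C3-O7. For the two bonds that break, along the path C3-O2 changes before C5-O7. For the two bonds of the methoxy oxygen, along the path C5-O7 changes before C3-O7.

What of the two new bonds? C3-O7 is half changed at 72% of the stretch of the path in which the bonds change, and C5-O2 is half changed at 60% of that stretch. As to their sequence, the blind forecast that C3-O7 would change before C5-O2 along the path has the numbers leaning against it: they put C5-O2 ahead, though not by enough on every measure for a firm call.

That leaves the form of the path as a whole: the forecast that the path would run in two stages does not hold: the path has a single stage.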